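`C=[C:7]([C:9](N)=O)[C@@H:1](C)[OH:3]`

One bond has to be made and two have to be broken: C9-O3 forms, while C9-C7 breaks and C1-O3 breaks. The reactant `C=[C:7]([C:9](N)=O)[C@@H:1](C)[OH:3]` carries three groups on the alkene carbon C7: a terminal methylene group, the amide carbon C9, and the carbinol carbon C1, which bears a methyl group and the hydroxyl oxygen O3. The products are `C=[C:7]=[CH:1]C` and `N[C:9](=O)[OH:3]`. In the drawn structures the hydroxyl group leaves C1 and arrives on the amide carbon, which in turn departs from C7. C1-C7, a single bond in the reactant, rises to a double bond in the product, so C7 ends as the central carbon of a cumulated diene. The hydrogen on O3 stays on O3 throughout, and the amino group and the carbonyl oxygen stay on C9.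

The four reacting atoms C1, O3, C9 and C7 are linked in a chain in the reactant, from O3 through C1 and C7 to C9. Closing the contact between the two ends of this chain gives the shape of the transition state, in which the reacting atoms form a ring of four atoms.

Several things are left open by the drawings. How high is the barrier of such a transfer? Where on the path does the transition state lie? Do the three bonds change as one event, and which of them holds back?

Two conventions are needed for what comes next. For the energies, barriers are counted from the minimum at the reactant end of the path; unless something else is named they are given in electronic energy, in the gas phase, at B3LYP-D3(BJ)/def2-SVP. For the bonds, the bond orders are of Wiberg's kind, in the IAO basis.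

The path is now traced from the reactant end. The thing to look at in the opening part of the stretch is the distance from the hydroxyl oxygen to the amide carbon, set beside the two bonds that must be given up. In the calculation, 26% into the stretch of the path in which the bonds change, the electronic energy at B3LYP-D3(BJ)/def2-SVP in the gas phase stands at 48.0 kcal/mol above the minimum at the reactant end of the path; C9-O3 is 1.92 Å long (bond order 0.21), C9-C7 is 1.54 Å long (0.89), C1-O3 is 1.75 Å long (0.79).

The next question is where the top of the profile stands. On this, the transition state lies at 62% of the stretch of the path in which the bonds change. The height of that point is the path's own barrier: the computed profile has a barrier in electronic energy above the minimum at the reactant end of the path at B3LYP-D3(BJ)/def2-SVP in the gas phase that comes to 81.3 kcal/mol. A single-point energy on the same geometries yields a barrier in electronic energy above the minimum at the reactant end of the path at ωB97M-V/def2-TZVP//B3LYP-D3(BJ)/def2-SVP in the gas phase that comes to 83.7 kcal/mol.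

The sequence of the bond changes can be taken up here. As for the shape of the profile, along the path the bonds change in one stage. Within it, along the path C9-O3 changes before C9-C7. For the other breaking bond, along the path C1-O3 changes before C9-C7.

What remains is the product end of the stretch. There the points of interest are whether O3 has settled on C9 and how wide the two gaps from the hydrocarbon fragment to the departing carbamic acid have become. Near the end, 97% into the stretch of the path in which the bonds change, the electronic energy at B3LYP-D3(BJ)/def2-SVP in the gas phase stands at 52.3 kcal/mol above the minimum at the reactant end of the path; C9-O3 is 1.41 Å long (bond order 0.94), C9-C7 is 2.28 Å long (0.07), C1-O3 is 2.39 Å long (0.02).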